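Look at this molecule: `CC(=O)[O:6][C@@H:5]1[C@@H:2]([O:1][C@H]2CC[C@H](C)[C@@]3(C)C[C@@H](/C(C)=C/C=C/C(C)(C)O)CC[C@H]23)[O:8][CH2:7][C@@H:9]([OH:10])[C@H:4]1[OH:3]`. A neural network potential named OrbMol v2 provided energies and structures. Start your walk at the far end of the side chain, at a carbon with two methyl groups and a free hydroxyl. From there you pass along a chain holding two carbon-carbon double bonds, the last of them carrying a methyl group, and you arrive at a pair of fused carbon rings. Those rings bear two methyl groups of their own. On their far side, the ether oxygen O1 leads you to C2, which also holds the ring oxygen O8. Now follow that ring round: from C2 to O8, on to the methylene C7, then C9 with its hydroxyl O10, then C4 with its hydroxyl O3, then C5 with the acetate on O6, and back to C2. Which part of all this moves? The step is a tetrahydropyran ring moving out of its chair. The fused rings and the side chain hang from O1, and the acetate hangs from O6. The drawing leaves the rest open. How do the four oxygens on the ring stand? O6 on C5 is equatorial, O1 on C2 is equatorial, O10 on C9 is axial and O3 on C4 is equatorial in the starting chair. Does the group at C9 settle which chair is the better one? A chair with an axial group need not be the lower of the ring's two chairs. Where does the ring go from there? A chair lies at the start and a boat-like form at the end. How much pucker does it carry along the way? In the chair the total pucker of the ring is 0.55 Å, at the transition state 0.50 Å, in the boat-like form 0.71 Å. The potential mimics ωB97M-V in def2-TZVPD. Now, what does the climb cost you? Barriers count from the starting minimum, as gas-phase electronic energy. The ring pays a barrier of 6.9 kcal/mol to reach the saddle point. The path began from one initial conformer. Where does the climb end? The second minimum sits 2.1 kcal/mol above the first. A return barrier of 4.8 kcal/mol holds the ring in that second well. Does the story go on from there? This is the first leg of a ring inversion; the way on to the other chair was not computed.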